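On seeing the two structures, the forecaster thought of a ring-forming addition in which both new bonds are made in a single event. The structures themselves say what has to happen. Partner A is `[CH:2]#[N+:4][CH2-:9]`, which bears C2, N4 and C9, and partner B is `[CH2:3]=[C:8](CO)C(=O)OC`, which bears C3 and C8. In the product `COC(=O)[C@@:8]1(CO)[CH:2]=[N:4][CH2:9][CH2:3]1` the carbons C2 and C9 are each tied to one carbon of what was the double bond, giving a five-membered ring that holds one nitrogen. C2-C8 forms and C9-C3 forms. C8 carries the ester group and the hydroxymethyl group, while C3 is a plain methylene end.

The forecaster reasoned, probably mistakenly, that the filled frontier orbital of the three-atom partner would sit mainly on its methylene end, whereas the usual picture of this nitrile ylide puts the larger lobe on C2. It thought the empty frontier orbital of the alkene should have its main lobe on the unsubstituted carbon, since the ester group was expected to pull on the double bond. The forecaster concluded that the contact between these two methylene carbons would be tight at the saddle point. The forecaster argued that the other contact should stay long, because the carbon it reaches for was expected to be hard to approach with two groups on it. The forecaster judged that the orbital gap would be narrow, so the climb was expected to be low though still positive. It reasoned that the saddle point would therefore come early on the way to the ring.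

Now to the optimised saddle point, which has the ester carbonyl group s-trans to the reacting double bond of partner B and shows a single imaginary frequency of 308i cm-1. The geometry search locates it with a C2-C8 distance of 2.49 Å at the transition state. For this contact, the forecast of 2.70 Å for C2-C8 was 0.21 Å too long. Across the ring stands a C9-C3 distance of 2.44 Å. The forecast of 2.25 Å for C9-C3 was 0.19 Å too short. At the far end of the path the ring is closed, with a C2-C8 distance of 1.53 Å at the product end of the path and a C9-C3 distance of 1.55 Å.

Distances are one way to look at a forming bond; electron sharing is another. A word on terms: by bond order is meant the Wiberg bond order in the IAO basis, by charge the IAO charge, at B3LYP-D3(BJ)/def2-SVP. On that count, C2-C8 stands at 16% of its change in bond order at the transition state, and C9-C3 stands at 25% of its change in bond order. Over the pair, the two forming bonds have made 20% of their change in bond order on average. The double bond of partner B appears as C8-C3 with a bond order of 1.62. As to where the saddle point lies on the path, the blind forecast that the transition state would be early holds: the transition state is early.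

Electrons have also moved between the molecules: partner A has given up 0.16 e of charge at the transition state. The frontier orbitals give the background, since the gap from the HOMO of partner A to the LUMO of partner B at B3LYP-D3(BJ)/def2-SVP, 4.2 eV, is smaller than the gap from the HOMO of partner B to the LUMO of partner A at B3LYP-D3(BJ)/def2-SVP, 6.7 eV.

That leaves the height of the climb. The convention is this: barriers are counted from the separated molecules; unless something else is named they are given in electronic energy, in the gas phase, at B3LYP-D3(BJ)/def2-TZVP//B3LYP-D3(BJ)/def2-SVP. Splitting the energy at the saddle point into its parts, the 9.6 kcal/mol of electronic energy to distort partner A, the 3.0 kcal/mol of electronic energy to distort partner B and the electronic interaction energy of -15.7 kcal/mol between them add up to the barrier of -3.1 kcal/mol in electronic energy above the separated molecules at B3LYP-D3(BJ)/def2-SVP in the gas phase. The reaction as a whole has a reaction energy in electronic energy between the separate, relaxed molecules of the two sides at B3LYP-D3(BJ)/def2-TZVP//B3LYP-D3(BJ)/def2-SVP in the gas phase that comes to -64.4 kcal/mol. With the single-point energies, the calculation arrives at a 0.0 kcal/mol barrier in electronic energy above the separated molecules at B3LYP-D3(BJ)/def2-TZVP//B3LYP-D3(BJ)/def2-SVP in the gas phase. Regarding that height, the blind forecast of 7.0 kcal/mol for the barrier in electronic energy above the separated molecules at B3LYP-D3(BJ)/def2-TZVP//B3LYP-D3(BJ)/def2-SVP in the gas phase was 7.0 kcal/mol too high. On the same geometries the more reliable ωB97M-V/def2-TZVP gives this step a reaction energy of -75.9 kcal/mol. ωB97M-V/def2-TZVP also gives this step a barrier of 1.0 kcal/mol, though there it is not clearly the better level.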